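`Fc1ccccc1[C@@H:5]1[CH2:4][C:7](c2ccccc2)=[N:8]1`

C4-C5 is the one bond that has to break in `Fc1ccccc1[C@@H:5]1[CH2:4][C:7](c2ccccc2)=[N:8]1>>Fc1ccccc1/[CH:5]=[N:8]/[C:7](c1ccccc1)=[CH2:4]`. No bond forms between atoms that are apart in the reactant. The reactant is a four-membered ring with one nitrogen atom. Its ring atoms run C5, C4, C7, N8 and back to C5. C5 carries the ortho-fluorophenyl group and a hydrogen, C4 is a methylene carbon, and C7 carries the phenyl group and the ring's double bond to N8. As drawn, from left to right, this step is a four-electron ring opening of a 1-azetine.

Reading the drawn product against the reactant gives the rest of the change. C7-N8 drops to a single bond. C4-C7 rises to a double bond. N8-C5 rises to a double bond. The ring is gone and an open chain stands in its place: a methylene end on C7, then N8, then C5 with its aryl group. So the nitrogen atom N8 lies between C7 and C5, joined by a single bond to the one and by a double bond to the other.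

The bond to follow along the path is C4-C5. What follows is electronic energy at B3LYP-D3(BJ)/def2-SVP in the gas phase wherever nothing else is named, with each barrier counted from the minimum at the reactant end of the path. By bond order is meant the Wiberg bond order in the IAO basis. How long is C4-C5 on the climb, and what is its bond order there? At 24% of the stretch of the path in which the bonds change the electronic energy at B3LYP-D3(BJ)/def2-SVP in the gas phase is 24.4 kcal/mol above the minimum at the reactant end of the path, with C4-C5 at 1.97 Å (bond order 0.75).

The next thing to place is the saddle point itself. Where does the transition state lie? The transition state comes at 38% of the stretch of the path in which the bonds change, and judged by how far the bond changes have come, the transition state is central.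

C4-C5 is the bond that the drawn reaction breaks. At which point of the stretch does it pass the middle of its change? C4-C5 is half changed at 40% of the stretch of the path in which the bonds change.

How high does the path reach at the transition state? In the calculation the climb comes out as a barrier of 27.8 kcal/mol in electronic energy above the minimum at the reactant end of the path at B3LYP-D3(BJ)/def2-SVP in the gas phase. Beside it stands a barrier of 32.1 kcal/mol in electronic energy above the minimum at the reactant end of the path at ωB97M-V/def2-TZVP//B3LYP-D3(BJ)/def2-SVP in the gas phase. The path runs in one stage.

On the far side of the transition state the eye stays on C4 and C5, the two ring atoms that part. How long is C4-C5 toward the close of the stretch? At 98% of the stretch of the path in which the bonds change the electronic energy at B3LYP-D3(BJ)/def2-SVP in the gas phase is 9.0 kcal/mol above the minimum at the reactant end of the path, with C4-C5 at 2.58 Å (bond order 0.11). At 98% of that stretch the path is not yet at its end: the energy there lies 15.7 kcal/mol above the minimum at the product end of the path. The calculation gives a reaction energy of -6.7 kcal/mol in electronic energy between the minima at the two ends of the path at B3LYP-D3(BJ)/def2-SVP in the gas phase.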